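In `COC(=O)[C:6](=[CH2:5])[C:1](C(=O)OC)=[N+:2]=[N-:3]>>COC(=O)[C:6]1=[C:1](C(=O)OC)[N:2]=[N:3][CH2:5]1`, the one bond that has to be made is C5-N3. The step drawn here, read from left to right, is a 1,5-electrocyclisation of a vinyldiazo compound to a 3H-pyrazole.

What does the open chain hold at the reacting atoms? C1 bears an ester group and the diazo unit, in which N2 is the inner nitrogen, formally positive, and N3 the outer one, formally negative. C1 is also joined to C6, which bears the second ester group and a double bond to the methylene end C5. The atoms run C5, C6, C1, N2, N3 along one chain, so the two ends of that chain are the atoms of the new bond.

Which bonds are lost, and which only change in order? Nothing has to be broken outright. C5-C6 drops to a single bond, and C6-C1 rises to a double bond. The double bond from C1 to the inner nitrogen is drawn single in the product.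

What is new in the product? A five-membered ring closes through C5-N3, C5 is now a methylene group bonded to N3, and the formal charges are gone.

Barriers from the reactant at its lowest located minimum, in electronic energy, in the gas phase, on geometries optimised at B3LYP-D3(BJ)/def2-SVP. This step's barrier is 35.4 kcal/mol at M06-2X/def2-TZVP and 31.3 kcal/mol at ωB97M-V/def2-TZVP: it moves by -4.1 kcal/mol. Of its class 65 steps are computed alike: for them that move has a median of -3.4 kcal/mol, and eight of ten lie between -3.8 kcal/mol and -3.0 kcal/mol: this step lies under the lower end of that span. Take the barrier at M06-2X/def2-TZVP of a next step computed alike and add the median of its class; the barrier at ωB97M-V/def2-TZVP should lie within 0.4 kcal/mol of that: eight of ten or more of the counted steps lay inside. Taken as it is, this step's barrier at M06-2X/def2-TZVP misses the one at ωB97M-V/def2-TZVP by 4.1 kcal/mol; with the median added it reads 32.0 kcal/mol and misses by 0.7 kcal/mol: outside the allowance. This step belongs to the 65 steps counted.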